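The groups at the reacting atoms can be read straight from `C=[C:3](C)[CH:1]=O.C[NH:5]C>>C=[C:3](C)[N:5](C)C.O=[CH2:1]`. In methacrolein the aldehyde carbon C1 carries its oxygen and one hydrogen and is bonded to C3, an alkene carbon that bears a methyl group and a methylene end. In dimethylamine the nitrogen N5 carries two methyl groups and the hydrogen H5. In this step a carbon-hydrogen bond forms, a carbon-nitrogen bond forms, a carbon-carbon bond breaks and a hydrogen-nitrogen bond breaks; the steps of its class, steps that start from two molecules, taken from a public data set and computed anew, all share this pattern of bonds between the same elements. Of a structure only the changing bonds, and which of them have an atom in common, decide on membership; 10 non-hydrogen atoms is the largest member's size.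

Which bonds change between these atoms? N5-H5 breaks, C3-C1 breaks, H5-C1 forms and N5-C3 forms.

What is new in the products? C3 now bears N5 in place of C1, and this makes one product an enamine, with a dimethylamino group on the alkene carbon. C1 now bears the former H5 in place of C3, and the other product is formaldehyde, with two hydrogens on its carbon.

What do the reacting atoms make at the saddle point? There C1, C3, N5 and H5 form a ring of four atoms. Around that ring, bonds that break and bonds that form alternate, and each of the four atoms belongs to one bond of each sort.

Measured from the separated molecules, the two barriers share one level, B3LYP-D3(BJ)/def2-SVP, which also gave geometries and harmonic frequencies; each gas counts as ideal, 1 atm, 298.15 K; in this class two molecules meet at the saddle point. Zero-point energy, thermal enthalpy and entropy all change on the way up; the first two changes, and minus the temperature times the third, make the electronic barrier a free energy of activation. In electronic energy the barrier is 75.1 kcal/mol, in free energy 85.8 kcal/mol: this step's correction comes to +10.7 kcal/mol. The entropy term alone comes to +12.7 kcal/mol: at the saddle point two molecules move as one unit, and free motion has turned into vibration. Four in five of 88 counted steps of the class show a correction from +8.3 kcal/mol to +11.2 kcal/mol, median +9.7 kcal/mol; this step's correction lies inside that range. On a further step of the class add 9.7 kcal/mol to the electronic barrier and keep a margin of 1.5 kcal/mol: that held in at least four of five counted steps. Checked on this step itself: 84.8 kcal/mol from the rule, 85.8 kcal/mol from the calculation, a distance of 1.0 kcal/mol, inside the margin.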